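What happens, bond by bond, when two different molecules each fall apart into two fragments, one by opening a ring and one by passing a hydrogen along, and what does the calculation find for the climb to each saddle point?

The first reaction as drawn is `C=[C:8]1[C:10](=O)[CH:1](C)[CH:3]1C>>C/[CH:1]=[CH:3]/C.C=[C:8]=[C:10]=O`, and the second reaction is `N[N:12]([C:7]([C:5](CO)=[O:15])=[CH2:4])[CH3:13]>>OC[C:5]([OH:15])=[C:7]=[CH2:4].N[N:12]=[CH2:13]`.

The first reaction starts from a single molecule, `C=[C:8]1[C:10](=O)[CH:1](C)[CH:3]1C`, a cyclobutanone. Its ring is made of four carbon atoms. C10 is the carbonyl carbon and holds the oxygen by a double bond. C8, its neighbour in the ring, holds a methylene group by an exocyclic double bond. C1 and C3 are the two saturated ring carbons, and each holds one hydrogen and one methyl group. Going round the ring, C8 is bonded to C10, C10 to C1, C1 to C3, and C3 back to C8. C1-C10 breaks, and C3-C8 breaks. The two other ring bonds change their drawn order: C1-C3 rises to a double bond, and C10-C8 rises to a double bond. At the transition state the reacting atoms form a ring of four atoms, namely C8, C10, C1 and C3. Two fragments come out. `C/[CH:1]=[CH:3]/C` is the butene with its double bond in the middle of the chain and its two methyl groups trans, built from C1 and C3 with the substituents they already had. `C=[C:8]=[C:10]=O` holds C8 and C10 in a chain of three cumulated double bonds: methylene carbon to C8, C8 to C10, C10 to oxygen. New at the end are an open-chain alkene and a cumulated ketene, and the ring is gone. Every hydrogen keeps its partner: the ten bonds to hydrogen, three in each methyl group, one each on C1 and C3 and two on the methylene group, are drawn alike on both sides.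

All barriers here stand at ωB97M-V/def2-TZVP on geometries from B3LYP-D3(BJ)/def2-SVP in the gas phase; each barrier is counted from the minimum at the reactant end of the path. A frequency calculation at B3LYP-D3(BJ)/def2-SVP gives the zero-point and thermal terms; the temperature is 298.15 K. For the first reaction, in kcal/mol: 65.0 in electronic energy, 61.9 with zero-point energy, 62.3 as an enthalpy, 61.5 as a free energy (harmonic, 1 atm), 61.4 as a free energy (low modes after Grimme, 1 M).

The second reaction also starts from a single molecule, `N[N:12]([C:7]([C:5](CO)=[O:15])=[CH2:4])[CH3:13]`, an open chain with several functional groups. C4 is a terminal methylene carbon, doubly bonded to C7. C7 bears two other groups: the ketone carbon C5 and the nitrogen N12. C5 is doubly bonded to O15 and carries a hydroxymethyl group. N12 is the substituted nitrogen of a hydrazine unit. It holds an amino group and the methyl carbon C13, and H13 is one of the three hydrogens on C13. The chain from H13 through C13, N12, C7 and C5 to O15 counts six atoms, and at the transition state six of the seven named atoms form a ring. C4 is the seventh and stands outside it. O15-H13 forms. C13-H13 breaks, and N12-C7 breaks. C13-N12 rises to a double bond, C5-C7 rises to a double bond, and C5-O15 drops to a single bond. Again two fragments come out. `OC[C:5]([OH:15])=[C:7]=[CH2:4]` is an allene: C4, C7 and C5 stand in a row joined by two double bonds, and C5 now bears the hydroxyl group made of O15 and the former H13 beside the hydroxymethyl group it had. `N[N:12]=[CH2:13]` is a hydrazone: C13, now a methylene carbon, is doubly bonded to N12, which keeps its amino group. New at the end are a hydroxyl group on an allene and a carbon-nitrogen double bond. Gone are the ketone and the link between the hydrazine nitrogen and the alkene carbon. The reactant has ten bonds to hydrogen: two on C4, two on the carbon of the hydroxymethyl group and one on its oxygen, three on C13, and two on the amino nitrogen.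

The second reaction's barrier in kcal/mol: electronic energy 68.8; with zero-point energy 63.8; enthalpy 63.7; free energy (harmonic, 1 atm) 64.4; free energy (low modes after Grimme, 1 M) 64.1. From 1 atm to 1 M neither free-energy barrier moves: in each reaction one species becomes one saddle point. What is left of the last step once the standard state is set aside, about 0.0 in the first reaction and about -0.4 kcal/mol in the second, is the low modes' treatment after Grimme.

Now the two drawings side by side. Each reactant has a carbonyl carbon next to a carbon that holds a methylene group by a double bond, and in each this unit ends up as a fragment with cumulated double bonds. In each, two bonds break. Elsewhere the drawings part. One reactant is a ring of carbon atoms, the other an open chain with two nitrogens and a second oxygen. In the ring opening the reacting atoms are all carbon, and the carbonyl oxygen keeps its double bond from start to end. In the chain the reacting atoms are carbon, nitrogen, oxygen and hydrogen, the carbonyl oxygen ends as a hydroxyl oxygen, and a bond forms. Reading the changing bonds of the two drawings side by side, one or more of the bonds that form or break in the second reaction end at a hydrogen atom, in the first reaction none does; both start from one molecule and end as more than one.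

Between the ring opening and the hydrogen transfer, in electronic energy the second reaction's barrier is the higher by 3.8 kcal/mol, in free energy (low modes after Grimme, 1 M) by 2.7 kcal/mol: the gap has shrunk by 1.1 kcal/mol. Take the opening of the four-membered ring: among the 2,894 reactions from one molecule with no hydrogen among the atoms whose bonds form or break, whose changing bonds close a ring of four, the zero-point step has a median of -1.9 and its first and last tenth at -3.3 and -0.8 kcal/mol: the first reaction's, -3.1 kcal/mol, lies between these two tenths. For the hydrogen handed from the methyl carbon to the carbonyl oxygen, the second reaction's zero-point step, -5.0 kcal/mol, lies between the first and the last tenth of the 345 reactions from one molecule, where a hydrogen goes from carbon to oxygen: median -4.1, first and last tenth -5.2 and -2.9 kcal/mol. With the ring opening and the hydrogen transfer set next to each other, zero-point energy shifts the second reaction's barrier by -5.0 and the first reaction's by -3.1 kcal/mol; 1.9 kcal/mol lies between the two steps, and the lower one is the second reaction's. Counting bonds to hydrogen off the drawings gives ten in each reactant, and in the calculation the first reaction has ten modes above 2,500 cm-1 in the reactant and ten at the saddle point; the second has ten and nine; in both the first count equals the number of bonds to hydrogen atoms; C13-H13, the one bond to hydrogen that breaks in the second reaction, stands beside one such mode that is missing at its saddle point; the first reaction has no bond to hydrogen that breaks and keeps every such mode. Dividing each molecule's motions into the stretches of bonds to hydrogen and everything else, the calculation finds that the modes above 2,500 cm-1 move the first reaction's barrier by +0.2 and the second's by -4.7 kcal/mol: the second reaction's part is the lower by 4.9 kcal/mol; all other modes together move the first's by -3.3 and the second's by -0.3 kcal/mol. In our pair, ring opening against hydrogen transfer, the zero-point step is the lower where a hydrogen is among the atoms whose bonds form or break, as in 78 of 100 pairs of this kind. The modes above 2,500 cm-1 are the stretches of the bonds to hydrogen; in the second reaction the hydrogen whose bond breaks has no such stretch at the saddle point, and that stretch's zero-point energy comes off the barrier.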